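The forecaster reasoned from `CC[C@@H](C)[N:5](CCC[CH2:7][Br:8])Cc1cn(-c2cc(C)nc3c2cc(cc3)OC)nn1>>c1(ccc2c(c1)c(-n1cc(nn1)C[N+:5]1([CH2:7]CCC1)[C@@H](CC)C)cc(C)n2)OC.[Br-:8]` that a neutral molecule would give an ion pair, and that the charges would have to separate with nothing nearby to stabilise them. The change drawn is a displacement of bromide by an amine of the same chain, which closes a ring.

What can be read off the drawing? In the reactant, N5 bears three carbon groups: a secondary butyl group, a methylene group linked to the triazole ring, and a methylene chain whose terminal carbon C7 bears Br8. N5-C7 forms and C7-Br8 breaks. The product holds a five-membered ring with a positively charged nitrogen, beside a bromide ion.

What would a barrier depend on? The forecaster reasoned that bromide would leave readily from an open primary carbon, and that the tether would reach the back of the C7-Br8 bond fairly well. It argued that the bend of the tether would cost a little. The forecaster expected a further cost at a nitrogen becoming quaternary. It thought the triazolylmethyl group would slightly weaken N5 as a nucleophile. Departing bromide should find help from the triazole ring hydrogen, the methylene hydrogens and the quinoline system if the molecule folded, and the close ion pair should help as well. The forecaster assumed that a folded reactant would take back some of this advantage. It concluded with a single figure for the barrier.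

The forecaster reasoned that ring closure and the need to stabilise charge would pull the nitrogen in. It expected N5-C7 to be long of a full bond yet developed, and it expected bromide to stay fairly close.

Which calculation can test all this? The neural network potential OrbMol v2 gave both geometries and energies. Numbers mean gas-phase electronic energy, counted from the minimum at the start of the path, where nothing else is named.

How high is the climb? This step carries a barrier of 24.4 kcal/mol, and the blind forecast of 22.0 kcal/mol for the barrier proved 2.4 kcal/mol too low. What separates the two sides? Next comes a -7.4 kcal/mol reaction energy, from one end of the path to the other, where the products stay together as an ion pair. The path was followed from one initial conformer.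

GFN2-xTB provided the bond orders, of Wiberg's kind. How far have the two bonds changed at the saddle point? The computation finds N5-C7 with a bond order of 0.35 in the transition structure and C7-Br8 with a bond order of 0.52.

What do the lengths say about the new bond? The product has an N5-C7 distance of 1.52 Å at the product end of the path. The computed saddle point has N5-C7 of length 2.02 Å at the saddle point, and the guess of 2.08 Å for N5-C7 turned out 0.06 Å too long.

And the bond to bromide? The reactant has C7-Br8 measuring 1.95 Å at the reactant end. The transition state has C7-Br8 at 2.50 Å in the transition state, and the guess of 2.55 Å for C7-Br8 was 0.05 Å too long. The potential mimics ωB97M-V/def2-TZVPD.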